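The forecaster's first thought on seeing `[NH2:9][c:5]1[cH:2][n:3][cH:1][n:7][n:4]1` and `[H]/[N:9]=[C:5]1\[CH:2]=[N:3][CH2:1][N:7]=[N:4]1` side by side was that a single hydrogen should move within one molecule. H9 starts on the exocyclic amino nitrogen N9 and ends on the ring carbon C1. N9-H9 breaks and C1-H9 forms. In the drawn product C1 is a methylene carbon between N3 and N7, and N9 is an imine nitrogen doubly bonded to C5.

What path does the hydrogen have to take? N9 is bonded to C5, C5 to N4, N4 to N7, and N7 to C1. The forecaster pictured a cyclic array made of H9 and these five heavy atoms. It reasoned that the hydrogen would have to cross from the amino group to a carbon roughly opposite it in the ring. The forecaster thought that such a crossing should be geometrically demanding.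

How high should the barrier then be? The forecaster argued that the product would give up the delocalised bonding of the ring. It reasoned that a bond from nitrogen to hydrogen would be traded for a bond from carbon to hydrogen on a carbon that would have to rehybridise. The forecaster concluded that the step should cost energy overall, and that a demanding shift of this kind should have a very high barrier.

What should the transition state look like? The forecaster inferred that a step which costs energy should have a transition state close to the product. It expected the new bond to C1 to be only somewhat stretched beyond its final length, and it expected the old bond to N9 to be stretched well past its resting length. The forecaster judged that the transition state would be late.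

Now the calculation, beginning with the geometry. The breaking bond starts from an N9-H9 distance of 1.01 Å at the reactant end of the path. The optimised saddle point has an N9-H9 distance of 1.36 Å at the transition state. For this bond, the forecast of 1.35 Å for N9-H9 was 0.01 Å too short, which counts as a hit.

The forming bond is the next question. The path ends with a C1-H9 distance of 1.11 Å at the product end of the path, and the saddle point shows a C1-H9 distance of 1.58 Å at the transition state. The forecast of 1.40 Å for C1-H9 was 0.18 Å too short.

How does the hydrogen carry its charge on the way? A convention is needed here: by bond order is meant the Wiberg bond order in the IAO basis, by charge the IAO charge, at B3LYP-D3(BJ)/def2-SVP. The reactant has H9 with a charge of 0.28 e at the reactant end of the path, and the saddle point has H9 with a charge of 0.18 e at the transition state. The carbon that receives it is found as C1 with a charge of 0.06 e at the reactant end of the path and as C1 with a charge of -0.11 e at the transition state.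

What do the ring bonds do meanwhile? In the drawn structures N9-C5 rises to a double bond. The saddle point shows an N9-C5 bond order of 1.51 beside a C5-N4 bond order of 1.13. On the other side of the array it shows an N7-N4 bond order of 1.77 and a C1-N7 bond order of 1.10. C2-N3 lies outside the six-membered array, and there the computed structure has a C2-N3 bond order of 1.72.

How is the transfer laid out along the path? The path runs in one stage, and along the path N9-H9 and C1-H9 change together.

What does the climb cost? The convention for the energies: barriers are counted from the minimum at the reactant end of the path; unless something else is named they are given in electronic energy, in the gas phase, at ωB97M-V/def2-TZVP//B3LYP-D3(BJ)/def2-SVP. The two minima are separated by a reaction energy of 36.0 kcal/mol in electronic energy between the minima at the two ends of the path at ωB97M-V/def2-TZVP//B3LYP-D3(BJ)/def2-SVP in the gas phase. The saddle point stands at a barrier of 94.9 kcal/mol in electronic energy above the minimum at the reactant end of the path at ωB97M-V/def2-TZVP//B3LYP-D3(BJ)/def2-SVP in the gas phase. On that height, the blind forecast of 58.0 kcal/mol for the barrier in electronic energy above the minimum at the reactant end of the path at ωB97M-V/def2-TZVP//B3LYP-D3(BJ)/def2-SVP in the gas phase was 36.9 kcal/mol too low.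

How far have the two bonds to hydrogen come at the saddle point? N9-H9 has covered 49% of the way to its product bond order at the transition state, and C1-H9 has covered 43% of the way to its product bond order. As a single figure, the two forming and breaking bonds have made 46% of their change in bond order on average. As to the position of the saddle point along the path, the blind forecast that the transition state would be late does not hold: the transition state is central.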